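`C[Si](C)(C)Oc1cc[c:8]2c(c1)[c:10]([C:7](=[O:9])[O-:4])[n:6][o:2]2`

Notes to self on this benzisoxazole carboxylate, reading the drawing from the reacting atoms outward. C10 carries the carboxylate group: C7 with O9 and O4, the formal negative charge drawn on O4. C10 is also bonded to N6 in the five-membered ring, N6 to O2, and O2 to C8, a fusion carbon of the benzene ring. The five-membered ring holds a nitrogen and an oxygen side by side, and the carboxylate group hangs on the carbon next to that nitrogen. The trimethylsilyloxy group stands on the benzene ring and is bonded to none of these labelled atoms.

The reaction as drawn: `C[Si](C)(C)Oc1cc[c:8]2c(c1)[c:10]([C:7](=[O:9])[O-:4])[n:6][o:2]2>>C[Si](C)(C)Oc1cc[c:8]([O-:2])c([C:10]#[N:6])c1.[C:7](=[O:9])=[O:4]`. The step drawn here, read from left to right, is a Kemp decarboxylation, in which a 1,2-benzisoxazole-3-carboxylate loses carbon dioxide as the N-O bond breaks, drawn as one step.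

Reading across the arrow: two bonds break, C7-C10 and N6-O2. C7-C10 is the bond that holds the carboxylate group on the ring; N6-O2 sits inside the five-membered ring, which is open on the right. There C10 and N6 make up the cyano group, O2 stands on C8 with the negative charge, and C7 has gone off with O9 and O4 as carbon dioxide, in which O4-C7 rises to a double bond. The benzene ring and the trimethylsilyloxy group appear on both sides. One formal negative charge on the left, one on the right, moved from O4 to O2.

Now the path itself. For the numbers, energies are given in electronic energy at B3LYP-D3(BJ)/ma-def2-SVP (with p functions on hydrogen) in a conductor-like polarizable continuum model of acetonitrile and a barrier is counted from the minimum at the reactant end of the path, unless something else is named; the geometries were optimised in that medium too. Also, bond orders are Wiberg bond orders in the IAO basis. The path has a single stage.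

The bonds to watch are C7-C10 and N6-O2: 50% into the stretch of the path in which the bonds change, the electronic energy at B3LYP-D3(BJ)/ma-def2-SVP (with p functions on hydrogen) in a conductor-like polarizable continuum model of acetonitrile stands at 22.1 kcal/mol above the minimum at the reactant end of the path; C7-C10 is 1.75 Å long (bond order 0.58), N6-O2 is 2.07 Å long (0.44).

Where does the transition state lie? The transition state is reached at 57% of the stretch of the path in which the bonds change. How high is it? The calculation gives a barrier of 22.6 kcal/mol at B3LYP-D3(BJ)/ma-def2-SVP (with p functions on hydrogen) in a conductor-like polarizable continuum model of acetonitrile, in electronic energy, above the minimum at the reactant end of the path. Right beside it stands a barrier of 30.4 kcal/mol at ωB97M-V/def2-TZVP//B3LYP-D3(BJ)/ma-def2-SVP (with p functions on hydrogen) in a conductor-like polarizable continuum model of acetonitrile, in electronic energy, above the minimum at the reactant end of the path. How far have the bond changes come there? Judged by how far the bond changes have come at the transition state, 58% on average (under 40% early, over 60% late), the transition state is central; the per cent of the stretch says where it lies on the way, which is another measure. Which of the two bonds is further along at that point? N6-O2 is further along than C7-C10 at the transition state.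

And do C7-C10 and N6-O2 change together or one after the other? Along the path C7-C10 lags behind N6-O2. Where does each bond reach the middle of its change? N6-O2 reaches half of its change at 43% of the stretch of the path in which the bonds change, and C7-C10 reaches half of its change at 59% of that stretch.

Then back to C7-C10 and N6-O2: 77% into the stretch of the path in which the bonds change, the electronic energy at B3LYP-D3(BJ)/ma-def2-SVP (with p functions on hydrogen) in a conductor-like polarizable continuum model of acetonitrile stands at 18.1 kcal/mol above the minimum at the reactant end of the path; C7-C10 is 2.04 Å long (bond order 0.23), N6-O2 is 2.32 Å long (0.14).

The path goes on beyond the point at 77% of that stretch: the energy there is still 40.9 kcal/mol above the minimum at the product end of the path. The step comes with a reaction energy of -22.8 kcal/mol at B3LYP-D3(BJ)/ma-def2-SVP (with p functions on hydrogen) in a conductor-like polarizable continuum model of acetonitrile, in electronic energy, between the minima at the two ends of the path.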